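`N#C[C:6]#[N+:4][O-:2].C[C:9]1=[CH:1]CCC1=O>>C[C@:9]12C(=O)CC[C@H:1]1[O:2][N:4]=[C:6]2C#N`

`N#C[C:6]#[N+:4][O-:2].O=C1CC[CH:1]=[C:9]1Br>>N#C[C:6]1=[N:4][O:2][C@@H:1]2CCC(=O)[C@:9]12Br`

Each of the two reactions drawn here, read from left to right, is a 1,3-dipolar cycloaddition of a nitrile oxide to an alkene.

A single substituent separates the two reactions: C9 of the alkene carries a methyl group in the methyl member and a bromo group in the bromo member, and every other atom of the two drawings is the same. The partner common to both members is a nitrile oxide, the chain C6, N4, O2 with a formal positive charge on N4, a formal negative charge on O2 and a cyano group on C6. The other partner is in each case a cyclopentenone: a five-membered ring holding a ketone carbonyl and the double bond C9-C1, with C9 bonded directly to the carbonyl carbon and C1 bearing one hydrogen. Two bonds form, C6-C9 and O2-C1, and no bond breaks. C9-C1 drops to a single bond, and C6-N4, drawn triple in the nitrile oxide, is drawn double in the product. The varied group stands directly on C9, an atom that takes up one of the two forming bonds. In the product, C9 is bonded to this group, C1, C6 and the carbonyl carbon. Each product is a fused bicycle: a five-membered ring of C9, C6, N4, O2 and C1 is joined to the carbocycle along C9-C1. The carbocycle keeps its ketone, and the cyano group remains on C6.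

Every barrier below is an electronic energy in the gas phase; either member's barrier starts from the separated molecules; the geometries come from B3LYP-D3(BJ)/def2-SVP for both levels; at 1.0 kcal/mol or less a gap counts as too close to call.

The barriers at B3LYP-D3(BJ)/def2-SVP are 10.4 kcal/mol for the methyl member and 11.5 kcal/mol for the bromo member; between the two lies a gap of 1.1 kcal/mol, the methyl member being the lower.

At ωB97M-V/def2-TZVP the calculation gives 14.0 kcal/mol for the methyl member and 15.0 kcal/mol for the bromo member; the gap, 1.0 kcal/mol, is too close to call.

The methyl member's barrier moves by +3.6 kcal/mol from B3LYP-D3(BJ)/def2-SVP to ωB97M-V/def2-TZVP, the bromo member's by +3.5 kcal/mol; with its sign, as the bromo member's barrier less the methyl member's, the gap reads +1.1 kcal/mol and then +1.0 kcal/mol: a move of 0.1 kcal/mol.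

For the 781 pairs counted in this class, which 884 reactions make up, a gap moves by 0.3 kcal/mol in the median where a barrier moves by 4.8 kcal/mol (sizes alone), and by 0.6 kcal/mol or less in eight pairs of ten; counted over the 445 pairs whose gap is called at B3LYP-D3(BJ)/def2-SVP: the same order at ωB97M-V/def2-TZVP in 409, the other order in none, too close to call in 36; this pair is one of those counted.

For a further pair of this class, the gap at ωB97M-V/def2-TZVP is usually found within 0.6 kcal/mol of the gap at B3LYP-D3(BJ)/def2-SVP; the barriers themselves move at least twice as far: 4.8 kcal/mol in the median against 0.3 kcal/mol; these numbers leave aside how near either level comes to the truth.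

This pair's own move of the gap, 0.1 kcal/mol, lies within the 0.6 kcal/mol that covers eight cases of ten; the order of the two is called at B3LYP-D3(BJ)/def2-SVP and too close to call at ωB97M-V/def2-TZVP.

How often such an estimate holds was counted on some computed cases of the class; for further cases it may hold less often.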